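How many numbers can the barrier of this one step have?

Let's begin with the drawing: `CC(=O)[N-:4]/[N+:9](C)=[N:8]/C.COC[CH:1]=[CH2:3]>>COC[C@@H:1]1[N:4](C(C)=O)[N:9](C)[N:8](C)[CH2:3]1`. N4 carries the acetyl group and a formal negative charge. N9 carries a methyl group and a formal positive charge, and N8 carries the other methyl group. On the alkene, C1 bears the methoxymethyl group, and C3 is the methylene end. Two bonds form, N8-C3 and N4-C1, and the product ring holds five atoms: C1, N4, N9, N8 and C3.

As drawn, from left to right, this step is a 1,3-dipolar cycloaddition of an azimine to an alkene.

The forecaster judged the terminal alkene to be a simple olefin with no real activation. The forecaster expected the acetyl group to spread the charge of N4 and weaken that nitrogen as a nucleophile. The forecaster argued that losing the delocalisation of the dipole would cost energy and that good orbital overlap would offset this cost. The forecaster expected the step to be exothermic because two new single bonds to nitrogen would replace a carbon-carbon pi bond and the pi system of the dipole. The forecaster expected weak nitrogen-nitrogen single bonds and a partial loss of amide delocalisation to trim that release.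

Now we need a common yardstick: the level is ωB97M-V/def2-TZVP//B3LYP-D3(BJ)/def2-SVP in the gas phase and the energies are given in electronic energy, unless something else is named; a barrier is counted from the separated molecules. The path computed for this step runs through the exo saddle point. The calculation finds a barrier of 13.5 kcal/mol in electronic energy above the separated molecules at ωB97M-V/def2-TZVP//B3LYP-D3(BJ)/def2-SVP in the gas phase. The blind forecast of 18.0 kcal/mol for the barrier in electronic energy above the separated molecules at ωB97M-V/def2-TZVP//B3LYP-D3(BJ)/def2-SVP in the gas phase lies 4.5 kcal/mol over the calculated value.

Let's keep that saddle point and change the kind of energy. The zero-point correction brings us to a barrier of 15.4 kcal/mol in electronic energy with zero-point energy above the separated molecules at ωB97M-V/def2-TZVP//B3LYP-D3(BJ)/def2-SVP in the gas phase. Enthalpy comes next, with a barrier of 14.5 kcal/mol in enthalpy above the separated molecules at ωB97M-V/def2-TZVP//B3LYP-D3(BJ)/def2-SVP in the gas phase. The harmonic route to free energy leads to a barrier of 29.0 kcal/mol in free energy (harmonic, 1 atm) above the separated molecules at ωB97M-V/def2-TZVP//B3LYP-D3(BJ)/def2-SVP in the gas phase. The Grimme treatment of the low modes leads to a barrier of 29.4 kcal/mol in free energy (low modes after Grimme, 1 atm) above the separated molecules at ωB97M-V/def2-TZVP//B3LYP-D3(BJ)/def2-SVP in the gas phase.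

The standard state is the reference concentration or pressure to which a free energy refers, and dissolved species are by convention referred to a molar concentration rather than a gas pressure. On that footing, the harmonic route gives a barrier of 27.1 kcal/mol in free energy (harmonic, 1 M) above the separated molecules at ωB97M-V/def2-TZVP//B3LYP-D3(BJ)/def2-SVP in the gas phase. The Grimme route gives a barrier of 27.5 kcal/mol in free energy (low modes after Grimme, 1 M) above the separated molecules at ωB97M-V/def2-TZVP//B3LYP-D3(BJ)/def2-SVP in the gas phase.

Next, let's keep the geometries and change the method. On the geometries optimised at B3LYP-D3(BJ)/def2-SVP, the saddle point's and those of the minima on both sides, the barrier in electronic energy above the separated molecules in the gas phase comes to 5.6 kcal/mol at B3LYP-D3(BJ)/def2-SVP, 5.5 kcal/mol at B3LYP-D3(BJ)/6-31G(d), 12.0 kcal/mol at B3LYP-D3(BJ)/def2-TZVP, 8.3 kcal/mol at M06-2X/6-31G(d) and 13.5 kcal/mol at ωB97M-V/def2-TZVP. Set against the geometry's own level, in electronic energy in the gas phase, the change from B3LYP-D3(BJ)/def2-SVP to B3LYP-D3(BJ)/6-31G(d)//B3LYP-D3(BJ)/def2-SVP moves the barrier, counted from the separated molecules, by 0.1 kcal/mol, which counts as about the same. Staying with that functional, in electronic energy in the gas phase, the change from B3LYP-D3(BJ)/def2-SVP to B3LYP-D3(BJ)/def2-TZVP//B3LYP-D3(BJ)/def2-SVP raises the barrier, counted from the separated molecules, by 6.3 kcal/mol. Changing the functional as well, in electronic energy in the gas phase, the change from B3LYP-D3(BJ)/def2-SVP to M06-2X/6-31G(d)//B3LYP-D3(BJ)/def2-SVP raises the barrier, counted from the separated molecules, by 2.6 kcal/mol.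

Solvent comes last, through two continuum models for each of two solvents. Going from the gas phase to the SMD (solvation model based on density) continuum model of toluene at B3LYP-D3(BJ)/def2-SVP, in electronic energy, raises the barrier, counted from the separated molecules, by 1.3 kcal/mol. With the other model of that solvent, going from the gas phase to a conductor-like polarizable continuum model of toluene at B3LYP-D3(BJ)/def2-SVP, in electronic energy, raises the barrier, counted from the separated molecules, by 2.2 kcal/mol. For the second solvent, going from the gas phase to the SMD (solvation model based on density) continuum model of acetonitrile at B3LYP-D3(BJ)/def2-SVP, in electronic energy, raises the barrier, counted from the separated molecules, by 3.4 kcal/mol. With its other model, going from the gas phase to a conductor-like polarizable continuum model of acetonitrile at B3LYP-D3(BJ)/def2-SVP, in electronic energy, raises the barrier, counted from the separated molecules, by 3.8 kcal/mol.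

Finally, let's see where the step leads. The step shows a reaction energy in electronic energy between the minima at the two ends of the path at ωB97M-V/def2-TZVP//B3LYP-D3(BJ)/def2-SVP in the gas phase that comes to -33.9 kcal/mol. It also shows a reaction energy in electronic energy between the minima at the two ends of the path at B3LYP-D3(BJ)/def2-SVP in the gas phase that comes to -28.9 kcal/mol. The two sides show a reaction energy in electronic energy between the separate, relaxed molecules of the two sides at ωB97M-V/def2-TZVP//B3LYP-D3(BJ)/def2-SVP in the gas phase that comes to -53.8 kcal/mol. The blind forecast of -30.0 kcal/mol for the reaction energy in electronic energy between the separate, relaxed molecules of the two sides at ωB97M-V/def2-TZVP//B3LYP-D3(BJ)/def2-SVP in the gas phase lies 23.8 kcal/mol over the calculated value.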